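Two bonds have to be made in `[CH2:1]=[S+:6][O-:3].C[C:7](C)=[CH:9]C(F)(F)F>>C[C:7]1(C)[O:3][S:6][CH2:1][C@@H:9]1C(F)(F)F`: C1-C9 and O3-C7. The step drawn here, read from left to right, is a 1,3-dipolar cycloaddition of a sulfine (a thiocarbonyl oxide) to an alkene. The sulfine `[CH2:1]=[S+:6][O-:3]` is a chain of three heavy atoms: the methylene carbon C1, the sulfur S6 and the oxygen O3. C1 carries two hydrogens and is drawn with a double bond to S6. S6 bears the formal positive charge, and O3, joined to S6 by a single bond, bears the formal negative charge. The two ends of this chain are C1 and O3, and these are the atoms that take up the new bonds. The alkene `C[C:7](C)=[CH:9]C(F)(F)F` supplies the other two reacting atoms, C7 and C9, drawn with a double bond between them. C7 carries two methyl groups and has no hydrogen. C9 carries one hydrogen and the trifluoromethyl group. The pairing in the drawn product is specific: C1 bonds to C9, the carbon with the trifluoromethyl group, and O3 bonds to C7, the carbon with the two methyl groups. In the same step, C1-S6 drops to a single bond and C9-C7 drops to a single bond. The product `C[C:7]1(C)[O:3][S:6][CH2:1][C@@H:9]1C(F)(F)F` contains a new saturated ring of five atoms, with S6 and O3 bonded to each other within it and free of formal charge. C7 now bears O3 alongside its two methyl groups. C9, which now bears C1 alongside its hydrogen and the trifluoromethyl group, is a stereocentre as drawn. Barriers from the separated molecules, in electronic energy, in the gas phase, on geometries optimised at B3LYP-D3(BJ)/def2-SVP. Between M06-2X/def2-TZVP and ωB97M-V/def2-TZVP this step's barrier moves by +0.2 kcal/mol: from 17.1 kcal/mol to 17.3 kcal/mol. In its class, 423 steps computed alike, the same change comes to +0.3 kcal/mol in the median and to between -0.3 kcal/mol and +0.8 kcal/mol in eight of ten: this step lies inside that span. A small median move, +0.3 kcal/mol: on a next step of this class computed alike allow for 0.6 kcal/mol around the barrier at M06-2X/def2-TZVP with the median added: so near the sum came to the barrier at ωB97M-V/def2-TZVP in eight of ten or more of these steps. This step's own sum, 17.4 kcal/mol, misses its barrier at ωB97M-V/def2-TZVP by 0.1 kcal/mol: within the allowance.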